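`CC(=O)C[S:2]C.CC(=O)[CH2:6][Br:7]`

S2 in `CSCC(C)=O` bears a methyl group and a methylene group, and that methylene is attached to a ketone carbonyl. C6 in `CC(=O)[CH2:6][Br:7]` is a methylene carbon that bears Br7 and is attached to a ketone carbonyl. The step as a whole is drawn as `CC(=O)C[S:2]C.CC(=O)[CH2:6][Br:7]>>CC(=O)C[S@@+:2](C)[CH2:6]C(C)=O.[Br-:7]`. The step drawn here, read from left to right, is a bimolecular alkylation of a sulfide by an alkyl halide to a sulfonium salt. One bond forms and one breaks: S2-C6 forms and C6-Br7 breaks. S2 carries a formal positive charge in the product, and Br7 ends as bromide.

From the structures one would expect S2 to be a moderately good nucleophile that the nearby ketone should weaken slightly. The forecaster reasoned that the carbonyl next to C6 should make this a very reactive carbon. It thought bromide a good leaving group. The forecaster assumed that the polar medium would ease the separation of charge. The forecaster judged the height of the barrier from these features. It reasoned that the two bonds would change in a single smooth stage, with one transition state and no intermediate. The forecaster expected a central transition state. It reasoned that C6-Br7 would change before S2-C6, since a neutral sulfur would end in a charge-separated product.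

Turning to the calculation, the level is B3LYP-D3(BJ)/ma-def2-SVP (with p functions on hydrogen) in a conductor-like polarizable continuum model of acetonitrile and the energies are given in electronic energy, unless something else is named; a barrier is counted from the complex of the two partners; the geometries were optimised in that medium too. The bond orders are of Wiberg's kind, in the IAO basis and the charges are IAO charges. The blind forecast that the path would run in one stage holds: along the path the bonds change in one stage.

S2-C6 and C6-Br7 are the bonds to watch on the climb: 24% into the stretch of the path in which the bonds change, the electronic energy at B3LYP-D3(BJ)/ma-def2-SVP (with p functions on hydrogen) in a conductor-like polarizable continuum model of acetonitrile stands at 8.2 kcal/mol above the complex of the two partners; S2-C6 is 2.69 Å long (bond order 0.16), C6-Br7 is 2.25 Å long (0.72).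

Where on this stretch does the transition state lie? The transition state comes at 49% of the stretch of the path in which the bonds change. On the character of that saddle point, the blind forecast that the transition state would be central holds: the two forming and breaking bonds have made 49% of their change in bond order at the transition state, on average: by that measure (under 40% early, over 60% late) it is central; where it lies on the way, in per cent of the stretch, is another measure.

Do the two bonds change together or one after the other? S2-C6 reaches half of its change at 56% of the stretch of the path in which the bonds change; C6-Br7 reaches half of its change at 45% of that stretch. The blind forecast that C6-Br7 would change before S2-C6 along the path has the numbers leaning in its favour: they put C6-Br7 ahead, though not by enough on every measure for a firm call.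

How high is the saddle point? The climb to it is a barrier in electronic energy above the complex of the two partners at ωB97M-V/def2-TZVP//B3LYP-D3(BJ)/ma-def2-SVP (with p functions on hydrogen) in a conductor-like polarizable continuum model of acetonitrile that comes to 18.9 kcal/mol. Next to it stands a barrier in electronic energy above the complex of the two partners at B3LYP-D3(BJ)/ma-def2-SVP (with p functions on hydrogen) in a conductor-like polarizable continuum model of acetonitrile that comes to 12.2 kcal/mol. The blind forecast of 18.0 kcal/mol for the barrier in electronic energy above the complex of the two partners at B3LYP-D3(BJ)/ma-def2-SVP (with p functions on hydrogen) in a conductor-like polarizable continuum model of acetonitrile lies 5.8 kcal/mol over the calculated value.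

The descent brings S2-C6 and C6-Br7 back into view: 97% into the stretch of the path in which the bonds change, the electronic energy at B3LYP-D3(BJ)/ma-def2-SVP (with p functions on hydrogen) in a conductor-like polarizable continuum model of acetonitrile stands at 0.7 kcal/mol above the complex of the two partners; S2-C6 is 1.92 Å long (bond order 0.88), C6-Br7 is 2.95 Å long (0.05). At 97% of that stretch the path is not yet at its end: the energy there lies 6.1 kcal/mol above the minimum at the product end of the path. The calculation gives a reaction energy in electronic energy between the minima at the two ends of the path at B3LYP-D3(BJ)/ma-def2-SVP (with p functions on hydrogen) in a conductor-like polarizable continuum model of acetonitrile that comes to -5.4 kcal/mol.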